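An acetyl group and an ethoxy group stand next to the reacting atoms in `CC(=O)/[CH:6]=[N+:2](/C)[O-:7].CCO[C:4]#[CH:3]>>CCO[C:4]1=[CH:3][C@H:6](C(C)=O)[N:2](C)[O:7]1`. In the nitrone, C6 bears the acetyl group and one hydrogen and is doubly bonded to N2, which bears a methyl group and O7; the formal positive charge stands on N2 and the formal negative charge on O7. The other molecule is a terminal alkyne, with a triple bond between C3 and C4: C4 bears the ethoxy group through its oxygen, and C3 bears one hydrogen. At the transition state, the carbonyl group on C6 is s-trans, its oxygen on the side of its bond to C6 away from the double bond C6-N2. Two bonds form in this reaction, C6-C3 and O7-C4. C6-N2 drops to a single bond, and C3-C4 goes from a triple to a double bond. The formal charges on N2 and O7 disappear. The product holds a new ring of five atoms. Within it, C4 now bears two oxygen atoms, and C6 is a stereocentre as drawn. Of this reaction's class 55 reactions are computed by us and summarised on a card (the numbers of one class's reactions, counted together); each is, as drawn, a 1,3-dipolar cycloaddition of a nitrone to an alkyne; they all pair a nitrone with a terminal alkyne; where a reaction has more than one path, the card counts the one that bonds the substituted carbon of the alkyne to the oxygen end of the dipole. The setting: electronic energy, ωB97M-V/def2-TZVP//B3LYP-D3(BJ)/def2-SVP, the gas phase; a barrier is measured from the separated molecules. 10.6 kcal/mol is the card's median barrier, and 8.0 kcal/mol to 12.7 kcal/mol holds eight of ten of its barriers. As an estimate for a member left out, the median of the others has a mean absolute error of 1.5 kcal/mol; for 67% of the members it lies within two kcal/mol. Left out in its turn, this reaction is given 10.5 kcal/mol. The calculation on this reaction itself puts the barrier at 10.6 kcal/mol. Held against the range that eight in ten of the card's barriers fill, this barrier lies inside it. At 0.1 kcal/mol too low, the estimate's miss is smaller than the card's mean error of 1.5 kcal/mol. At the saddle point, C6-C3 spans 2.13 Å to 2.20 Å over the card's middle eight tenths, is estimated at 2.16 Å and calculated at 2.16 Å; O7-C4 spans 2.07 Å to 2.24 Å over the card's middle eight tenths, is estimated at 2.16 Å and calculated at 2.26 Å.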